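`C[C:4](F)=[CH2:7].O=[N+]([O-])c1cccc([C:10](=[O:6])[O:5][OH:9])c1`

Three bonds have to be made, C7-O9, C4-O9 and H9-O6, and two have to be broken, O9-H9 and O9-O5, in the step drawn as `C[C:4](F)=[CH2:7].O=[N+]([O-])c1cccc([C:10](=[O:6])[O:5][OH:9])c1>>C[C@:4]1(F)[CH2:7][O:9]1.O=[N+]([O-])c1cccc([C:10]([OH:6])=[O:5])c1`. The step drawn here, read from left to right, is an epoxidation of an alkene by a peracid (the Prilezhaev reaction).

Two molecules stand on the left. The alkene has its double bond between C4 and C7. C4 bears a fluorine and a methyl group, and C7 is a methylene end with two hydrogens. The peracid is a benzene ring with two groups meta to each other: a nitro group and the peracid group built on C10. C10 is double-bonded to O6 and single-bonded to O5. O5 is bonded to O9, and O9 holds H9, the hydrogen of the peracid.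

Two molecules stand on the right as well. One is an epoxide, a three-membered ring of C4, C7 and O9. In that ring C4 bears the fluorine and the methyl group, and it is drawn as a stereocentre with one configuration, while C7 is the ring's methylene carbon. The other is a nitro-substituted benzoic acid, with O6 now holding H9 on the carboxylic acid group at C10.

O9 passes from O5 to the alkene, where it bonds to both C4 and C7. H9 passes from O9 to O6. C7-C4 drops to a single bond. O5-C10 rises to a double bond, and C10-O6 drops to a single bond.

All energies are electronic energies in the gas phase; a reaction energy is the difference between the separate, relaxed molecules of the two sides; the geometries come from B3LYP-D3(BJ)/def2-SVP and stay the same at both levels. From B3LYP-D3(BJ)/def2-SVP to B3LYP-D3(BJ)/def2-TZVP this step's reaction energy goes from -53.3 kcal/mol to -50.1 kcal/mol: the reaction energy shifts by +3.2 kcal/mol. Over 503 counted steps of this class, the same change of level shifts the reaction energy by +2.8 kcal/mol in the median, by +2.3 kcal/mol to +3.4 kcal/mol in eight of ten; among those counted, this step lies inside that span. For a further step of this class, the reaction energy at B3LYP-D3(BJ)/def2-TZVP is estimated as the one at B3LYP-D3(BJ)/def2-SVP plus 2.8 kcal/mol, usually to within 0.6 kcal/mol (how far that span reaches from its median); the margin is on the shift between the two levels alone, not on how accurate either level is. Worked on this step, -53.3 kcal/mol plus 2.8 kcal/mol makes -50.5 kcal/mol, against -50.1 kcal/mol at B3LYP-D3(BJ)/def2-TZVP, 0.4 kcal/mol away, inside the margin.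

How often such an estimate holds was counted on some computed cases of the class; for further cases it may hold less often.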